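Two bonds have to break in `C[C@H:9]1[CH:3]=[C:4](c2ccc(C#N)cc2)[CH2:8][S:2]1(=O)=O>>C/[CH:9]=[CH:3]/[C:4](c1ccc(C#N)cc1)=[CH2:8].O=[S:2]=O`: C9-S2 and C8-S2. No two atoms that stand apart on the left end up bonded on the right. Three carbon-carbon bonds change their order: C9-C3 rises to a double bond, C4-C8 rises to a double bond, and C3-C4 drops to a single bond.

What does the starting ring hold? `C[C@H:9]1[CH:3]=[C:4](c2ccc(C#N)cc2)[CH2:8][S:2]1(=O)=O` is a five-membered ring of S2, C9, C3, C4 and C8. S2 carries two oxygens, each drawn with a double bond, and is bonded to both C9 and C8. C9 is a stereocentre with a methyl group and one hydrogen. C8 is a methylene carbon. C3 carries one hydrogen, and C4 carries a phenyl ring with the cyano group para to C4. The ring's one double bond joins C3 and C4.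

What leaves, and what stays? S2 departs with both of its oxygens as `O=[S:2]=O`, and its bonds to those two oxygens are all it keeps. The four carbons C9, C3, C4 and C8 remain one unbroken chain, and that chain is the diene `[CH2:8]=[C:4](/[CH:3]=[CH:9]/C)c1ccc(C#N)cc1`. Each of the end carbons, C9 and C8, gives up its bond to S2 and ends in a double bond to its carbon neighbour. The methyl group stays on C9, and the double bond there is drawn trans, with the methyl group and C4 on opposite sides. The stereocentre at C9 is gone. C8 is now a bare methylene end, and the cyano-bearing phenyl ring stays on C4, an inner carbon of the diene.

How high is the saddle point on the way from this ring to its two products?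

Each number in a solvent rests on single points at the gas-phase geometries, in electronic energy at B3LYP-D3(BJ)/def2-SVP, and is set against the gas phase; the barrier is counted from the minimum at the reactant end of the path; up to 0.5 kcal/mol counts as about the same. For the loss of S2 and its oxygens from the ring, the calculation finds a barrier of 19.0 kcal/mol in the gas phase.

With the conductor-like model, acetonitrile raises the barrier by 1.1 kcal/mol; toluene raises it by 0.6 kcal/mol. With SMD, acetonitrile raises the barrier by 1.2 kcal/mol; toluene raises it by 0.6 kcal/mol. Which of the two continuum models is used, the conductor-like one or SMD, moves the barrier by no more than 0.5 kcal/mol for either solvent.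

Charges are IAO charges. The labelled atoms are S2 and the four ring carbons C9, C3, C4 and C8; at them C9-S2 and C8-S2 break, C9-C3 and C4-C8 rise to double bonds, and C3-C4 drops to a single bond. At the transition state the labelled atoms bear 0.59 e less charge, signs aside, than at the reactant end of the path. Take 100 steps computed alike whose labelled atoms bear over 0.10 e less charge, signs aside, at the transition state: acetonitrile in the conductor-like model lowers the barrier in 31 of them, leaves it about the same in 35 and raises it in 34; this step is among the 34 with the higher barrier; in SMD acetonitrile raises this step's barrier. This step's gas-phase barrier is better taken from ωB97M-V/def2-TZVP, which on the same geometries gives 32.1 kcal/mol.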